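Look at the molecule with me before we think about any energy. The reactant is `C=N[CH:5]([N:4]=C)[O:2][CH:8]=O`. C5 is a carbon with one hydrogen and three heteroatom neighbours. Two of them are imine nitrogens, each carrying a methylene end, and one of these nitrogens is N4. The third neighbour is the oxygen O2. O2 in turn carries the formyl carbon C8, which has its own carbonyl oxygen and a hydrogen.

What has to happen? The whole step is `C=N[CH:5]([N:4]=C)[O:2][CH:8]=O>>C=N[CH:5]=[O:2].C=[N:4][CH:8]=O`. C8-N4 forms. O2-C8 breaks, and C5-N4 breaks. C5-O2 rises to a double bond. The formyl group moves from oxygen to nitrogen, and the molecule comes apart into two product molecules with the same plain structure, `C=NC=O`. Count the reacting atoms: O2, C8, N4 and C5. At the transition state they form a ring of four atoms.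

What would you expect from the drawing alone? A forecaster who saw only the structures reasoned that the lone pair of N4 would attack the formyl carbon C8 to begin the step. It reasoned that C8 would then turn partly tetrahedral, that O2-C8 would weaken, and that C5-N4 would let go only as C5 became a carbonyl carbon. So C8-N4 was expected to change before C5-N4. The forecaster pictured an addition phase and then a fragmentation phase, a path in two stages. It expected the transition state to be central. On the height, the forecaster argued that the small ring and the weak nucleophile should make the climb costly, while the strong carbonyl groups of the products and the lone pair of the other nitrogen on C5 should keep the cost within bounds.

Now we follow the path from the reactant end, and two conventions come first. For the energies, energies are given in electronic energy at B3LYP-D3(BJ)/def2-SVP in the gas phase, unless something else is named, and a barrier is counted from the minimum at the reactant end of the path. For the bonding, the bond orders are of Wiberg's kind, in the IAO basis and the charges are IAO charges.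

Where do the three bonds stand a stretch into the change? Watch the contact between N4 and C8 and the link from O2 to C8: at 25% of the stretch of the path in which the bonds change the electronic energy at B3LYP-D3(BJ)/def2-SVP in the gas phase is 24.8 kcal/mol above the minimum at the reactant end of the path, with C8-N4 at 1.94 Å (bond order 0.28), O2-C8 at 1.50 Å (0.79), C5-N4 at 1.45 Å (0.96).

Next, look at the middle of the stretch, and keep an eye on the bond from C5 to N4 this time: at 50% of that stretch the energy is 34.5 kcal/mol, with C8-N4 at 1.57 Å (bond order 0.75), O2-C8 at 1.92 Å (0.35), C5-N4 at 1.52 Å (0.83).

Where is the top of the path? The transition state comes at 47% of the stretch of the path in which the bonds change. On its position, the blind forecast that the transition state would be central holds: judged by how far the bond changes have come, the transition state is central.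

Which bond waits for which? C8-N4 is half changed at 37% of the stretch of the path in which the bonds change, and C5-N4 is half changed at 71% of that stretch. The blind forecast that C8-N4 would change before C5-N4 along the path holds: along the path C5-N4 lags behind C8-N4.

And does the path show separate phases? As to its shape, the forecast that the path would run in two stages does not hold: the path has a single stage.

That leaves the height of the climb. The path's own top gives a barrier in electronic energy above the minimum at the reactant end of the path at B3LYP-D3(BJ)/def2-SVP in the gas phase that comes to 34.6 kcal/mol. A second level on the same geometries yields a barrier in electronic energy above the minimum at the reactant end of the path at ωB97M-V/def2-TZVP//B3LYP-D3(BJ)/def2-SVP in the gas phase that comes to 35.4 kcal/mol. For the barrier itself, the blind forecast of 33.0 kcal/mol for the barrier in electronic energy above the minimum at the reactant end of the path at B3LYP-D3(BJ)/def2-SVP in the gas phase lies 1.6 kcal/mol under the calculated value and counts as a hit.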